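Bonds to make and break, off `C[S@:9](=[O:1])[S:3][CH2:8]c1ccccc1>>C[S:9][OH:1].c1ccc([CH:8]=[S:3])cc1`: H8-O1 is new, H8-C8 and S3-S9 are gone.

The step drawn here, read from left to right, is a syn elimination of a thiosulfinate over five centres, giving a thiocarbonyl compound and a sulfenic acid.

Left side: one molecule, the thiosulfinate `C[S@:9](=[O:1])[S:3][CH2:8]c1ccccc1`. S9 carries a methyl group, a double bond to O1, and S3, and it is drawn as a stereocentre. S3 links S9 to C8. C8 is a methylene carbon bearing a phenyl ring, H8 and a second hydrogen.

Right side: two separate molecules. The sulfenic acid `C[S:9][OH:1]` has S9 between its methyl group and O1, and O1 carries the former H8. The thiocarbonyl compound `[S:3]=[CH:8]c1ccccc1` has C8 joined to S3 by a double bond, with the phenyl ring and the remaining hydrogen on C8.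

H8 passes from C8 to O1, and the five centres are C8, S3, S9, O1 and H8. S3-S9 is the link between the two halves that come apart. C8-S3 rises to a double bond, and S9-O1 drops to a single bond. On the right, S3 is a terminal atom bonded to C8 alone. S9 has two neighbours, the methyl carbon and O1, and the stereocentre of the left side is gone.

All energies are electronic energies in the gas phase; reaction energies are differences between the separate, relaxed molecules of the two sides; the two levels differ in how the energy is computed, not in the structures: the geometries are those of B3LYP-D3(BJ)/def2-SVP.

For this step the calculation gives a reaction energy of 16.9 kcal/mol at M06-2X/def2-TZVP and of 18.7 kcal/mol at ωB97M-V/def2-TZVP, a shift of +1.8 kcal/mol.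

For this class (83 counted steps), shifts run from +0.9 kcal/mol to +2.0 kcal/mol in eight cases of ten, with a median of +1.5 kcal/mol; this step is among those counted and lies inside that span.

For a further step of this class, the reaction energy at ωB97M-V/def2-TZVP is estimated as the one at M06-2X/def2-TZVP plus 1.5 kcal/mol, allowing 0.6 kcal/mol (how far that span reaches from its median); what the margin covers is the shift's spread among the counted steps, not the error of either level.

On this step: 16.9 kcal/mol plus 1.5 kcal/mol gives 18.4 kcal/mol; at ωB97M-V/def2-TZVP the calculation gives 18.7 kcal/mol, 0.3 kcal/mol away, inside the margin.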